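`FC(F)(F)[C:7](/[CH:5]=[CH:1]\[CH:6]=[CH2:9])=[CH2:2]`

A trifluoromethyl group sits on C7, and it is the one substituent on the reacting carbons; every other position along the chain carries hydrogen. The step as drawn: `FC(F)(F)[C:7](/[CH:5]=[CH:1]\[CH:6]=[CH2:9])=[CH2:2]>>FC(F)(F)[C:7]1=[CH:5][CH:1]=[CH:6][CH2:9][CH2:2]1`. The step drawn here, read from left to right, is a 6 pi electrocyclic ring closure.

Reading the reactant, `[CH2:9]=[CH:6]/[CH:1]=[CH:5]\[C:7](=[CH2:2])C(F)(F)F`: an open chain of six carbons, running C2, C7, C5, C1, C6, C9. It has three double bonds in a row, C2-C7, C1-C5 and C6-C9, linked by the single bonds C5-C7 and C1-C6. C2 and C9 are the two methylene ends, each with two hydrogens and nothing else. C5, C1 and C6 each bear one hydrogen. C7 bears the trifluoromethyl group and no hydrogen. The middle double bond, C1-C5, is drawn cis, with C7 and C6 on the same side of it.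

Now the bonds. The two methylene ends join: C9-C2 forms, the one new sigma bond of the step. Nothing breaks outright, and no hydrogen moves. The chain goes in with three double bonds and the ring comes out with two. C2-C7 drops to a single bond, C1-C5 drops to a single bond, and C6-C9 drops to a single bond. C5-C7 rises to a double bond, and C1-C6 rises to a double bond.

The product, `FC(F)(F)[C:7]1=[CH:5][CH:1]=[CH:6][CH2:9][CH2:2]1`, is a cyclohexadiene, and the six-membered carbon ring is what is new in it. C2 and C9 are now neighbouring ring methylene groups, and C7, still holding the trifluoromethyl group, is now a ring carbon of the C5-C7 double bond.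

The geometries come from B3LYP-D3(BJ)/def2-SVP; the barriers, electronic energies in the gas phase, count from the reactant at its lowest located minimum. The barrier of this step: 25.5 kcal/mol at B3LYP/def2-SVP; 24.0 kcal/mol at B3LYP-D3(BJ)/def2-SVP; the move, -1.5 kcal/mol. That move has a median of -1.5 kcal/mol in its class (171 steps computed alike) and runs from -3.3 kcal/mol to -1.0 kcal/mol in eight of ten: this step lies inside that span. In eight of ten or more of these steps the class's median, added to the barrier at B3LYP/def2-SVP, gave the barrier at B3LYP-D3(BJ)/def2-SVP to within 1.8 kcal/mol: on a next step of the class computed alike allow for that much. On this step itself 25.5 kcal/mol with the median added gives 24.0 kcal/mol, 0.0 kcal/mol from the 24.0 kcal/mol at B3LYP-D3(BJ)/def2-SVP: within that allowance.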